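The bonds to make and to unmake all stand in one drawing, `O=[C:8]=[C:3](Cl)Cl.Fc1cccc(C[C:4]#[CH:5])c1>>O=[C:8]1[C:3](Cl)(Cl)[C:4](Cc2cccc(F)c2)=[CH:5]1`. C3-C4 and C8-C5 have to form, two new bonds between the partners. C3-C8 drops to a single bond, and C5-C4 goes from triple to double as drawn. That closes a ring of four carbons, C8, C3, C4 and C5, with the oxygen staying on C8, both chlorines on C3, and the methylene with its fluorinated ring on C4. The step drawn here, read from left to right, is a [2+2] cycloaddition of a ketene with an alkyne to a cyclobutenone.

We locate the saddle point and the minima on both sides at B3LYP-D3(BJ)/def2-SVP, and every other level we look at is a single point on those geometries. How high is this saddle point, what is the reaction energy, and how far do the two numbers differ from level to level? Before any energy goes on the board: unless something else is named, barriers are counted from the complex of the two partners and given in electronic energy, in the gas phase, at B3LYP-D3(BJ)/def2-SVP.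

For the saddle point itself we write down a barrier that comes to 16.6 kcal/mol in electronic energy above the complex of the two partners at B3LYP-D3(BJ)/def2-SVP in the gas phase. The whole step comes with a -51.8 kcal/mol reaction energy in electronic energy between the minima at the two ends of the path at B3LYP-D3(BJ)/def2-SVP in the gas phase.

Now the single points, one name after another. Here we write a barrier that comes to 13.5 kcal/mol in electronic energy above the complex of the two partners at PBE0-D3(BJ)/def2-SVP//B3LYP-D3(BJ)/def2-SVP in the gas phase, and for the step a -61.3 kcal/mol reaction energy in electronic energy between the minima at the two ends of the path at PBE0-D3(BJ)/def2-SVP//B3LYP-D3(BJ)/def2-SVP in the gas phase. With B3LYP-D3(BJ)/def2-SVP as the reference, PBE0-D3(BJ)/def2-SVP//B3LYP-D3(BJ)/def2-SVP gives a barrier, counted from the complex of the two partners, that is 3.1 kcal/mol lower, in electronic energy in the gas phase.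

Same name, another basis set. The board gets a barrier that comes to 13.2 kcal/mol in electronic energy above the complex of the two partners at PBE0-D3(BJ)/def2-TZVP//B3LYP-D3(BJ)/def2-SVP in the gas phase, next to a -56.6 kcal/mol reaction energy in electronic energy between the minima at the two ends of the path at PBE0-D3(BJ)/def2-TZVP//B3LYP-D3(BJ)/def2-SVP in the gas phase. With B3LYP-D3(BJ)/def2-SVP as the reference, PBE0-D3(BJ)/def2-TZVP//B3LYP-D3(BJ)/def2-SVP gives a barrier, counted from the complex of the two partners, that is 3.4 kcal/mol lower, in electronic energy in the gas phase.

We leave that name for another. We note a barrier that comes to 18.6 kcal/mol in electronic energy above the complex of the two partners at M06-2X/6-31G(d)//B3LYP-D3(BJ)/def2-SVP in the gas phase, and the step carries a -54.1 kcal/mol reaction energy in electronic energy between the minima at the two ends of the path at M06-2X/6-31G(d)//B3LYP-D3(BJ)/def2-SVP in the gas phase. With B3LYP-D3(BJ)/def2-SVP as the reference, M06-2X/6-31G(d)//B3LYP-D3(BJ)/def2-SVP gives a barrier, counted from the complex of the two partners, that is 2.0 kcal/mol higher, in electronic energy in the gas phase.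

The last pair shares one name. The first of the two gives a barrier that comes to 19.9 kcal/mol in electronic energy above the complex of the two partners at ωB97X-D/def2-SVP//B3LYP-D3(BJ)/def2-SVP in the gas phase, alongside a -57.1 kcal/mol reaction energy in electronic energy between the minima at the two ends of the path at ωB97X-D/def2-SVP//B3LYP-D3(BJ)/def2-SVP in the gas phase. With B3LYP-D3(BJ)/def2-SVP as the reference, ωB97X-D/def2-SVP//B3LYP-D3(BJ)/def2-SVP gives a barrier, counted from the complex of the two partners, that is 3.3 kcal/mol higher, in electronic energy in the gas phase. The second gives a barrier that comes to 19.9 kcal/mol in electronic energy above the complex of the two partners at ωB97X-D/6-311+G(d,p)//B3LYP-D3(BJ)/def2-SVP in the gas phase, alongside a -53.8 kcal/mol reaction energy in electronic energy between the minima at the two ends of the path at ωB97X-D/6-311+G(d,p)//B3LYP-D3(BJ)/def2-SVP in the gas phase. With B3LYP-D3(BJ)/def2-SVP as the reference, ωB97X-D/6-311+G(d,p)//B3LYP-D3(BJ)/def2-SVP gives a barrier, counted from the complex of the two partners, that is 3.3 kcal/mol higher, in electronic energy in the gas phase.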